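The forecaster thought at once of the amide group on the double bond. The step as drawn is `NC(=O)[CH:5]=[CH2:9].CC(C)[C:1](=[O:7])[O:6][OH:10]>>NC(=O)[C@@H:5]1[CH2:9][O:10]1.CC(C)[C:1]([OH:7])=[O:6]`. The step drawn here, read from left to right, is an epoxidation of an alkene by a peracid (the Prilezhaev reaction). Partner A is `[CH2:9]=[CH:5]C(N)=O`, which bears C5 and C9, and partner B is `CC(C)[C:1](=[O:7])[O:6][OH:10]`, which bears C1, H10, O6, O7 and O10.

The structures can be read directly. C5 carries the amide group and C9 is the methylene end of the double bond. In the other molecule, C1 carries an isopropyl group, O7 is its carbonyl oxygen, and a chain runs from C1 through O6 to O10, which bears H10. Three bonds form, C9-O10, C5-O10 and H10-O7, and two break, O10-H10 and O10-O6. O10 ends up bonded to both C5 and C9, and H10 ends up on O7. The new ring in the drawn product has three members. C9-C5 drops to a single bond. O6-C1 rises to a double bond and C1-O7 drops to a single bond, so the peracid becomes a carboxylic acid.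

The forecaster reasoned that the amide carbonyl would pull density out of the double bond. Oxygen transfer from a peracid was thought to want an electron-rich alkene. This alkene should then react more sluggishly than a simple alkyl-substituted one, with a barrier clearly above what an unactivated alkene would show. The forecaster expected the complex of the two partners to be lowered somewhat by contact between the acidic peracid hydrogen and the amide, and that would add to the apparent barrier. The forecaster pictured the peroxide bond O10-O6 as well on its way to breaking at the saddle point. H10 should still sit on O10, with O10-H10 stretched only modestly. The forecaster concluded that the deactivated alkene would demand more bond reorganization before the saddle point, so the transition state should be central.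

Turning to the calculation, energies are given in electronic energy at ωB97X-D/def2-TZVP//B3LYP-D3(BJ)/def2-SVP in the gas phase and a barrier is counted from the complex of the two partners, unless something else is named. Getting the two partners over the saddle point costs a 30.8 kcal/mol barrier at ωB97X-D/def2-TZVP//B3LYP-D3(BJ)/def2-SVP in the gas phase, in electronic energy, above the complex of the two partners. The blind forecast of 21.0 kcal/mol for the barrier in electronic energy above the complex of the two partners at ωB97X-D/def2-TZVP//B3LYP-D3(BJ)/def2-SVP in the gas phase proved 9.8 kcal/mol too low. The step as a whole comes with a reaction energy of -56.4 kcal/mol at ωB97X-D/def2-TZVP//B3LYP-D3(BJ)/def2-SVP in the gas phase, in electronic energy, between the minima at the two ends of the path.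

The geometry of the saddle point comes next, beginning with the atom H10. The peracid starts out with an O10-H10 distance of 0.99 Å at the reactant end of the path, and the optimised transition state has an O10-H10 distance of 1.03 Å at the transition state. The forecast of 1.08 Å for O10-H10 proved 0.05 Å too long, which counts as a hit. For the peroxide link, the path runs from an O10-O6 distance of 1.43 Å at the reactant end of the path to an O10-O6 distance of 1.86 Å at the transition state. The forecast of 1.90 Å for O10-O6 proved 0.04 Å too long, which counts as a hit.

On the alkene side, C5-O10 at the transition state, 2.18 Å, is longer than C9-O10, 1.93 Å. The finished ring has a C9-O10 distance of 1.43 Å at the product end of the path and a C5-O10 distance of 1.43 Å. At O7 the transition state has an H10-O7 distance of 1.56 Å at the transition state, and the finished acid has an H10-O7 distance of 0.99 Å at the product end of the path.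

What about the electrons? The frontier orbitals are one place to begin. The gap from the HOMO of partner A to the LUMO of partner B at B3LYP-D3(BJ)/def2-SVP, 6.6 eV, and the gap from the HOMO of partner B to the LUMO of partner A at B3LYP-D3(BJ)/def2-SVP, 6.6 eV, are about the same. Bond orders are Wiberg bond orders in the IAO basis and charges are IAO charges, at B3LYP-D3(BJ)/def2-SVP. Between the two molecules, partner A has given up 0.30 e of charge at the transition state, and partner B has taken up 0.30 e of charge at the transition state. The peracid holds O6 with a charge of -0.16 e at the reactant end of the path, next to O6 with a charge of -0.34 e at the transition state.

How far has each bond come? On the forming side, the bond order of C9-O10 at the transition state, 0.39, is larger than that of C5-O10, 0.27. Of the two bonds that break, the bond order of O10-H10 at the transition state, 0.67, is larger than that of O10-O6, 0.50. Among the remaining bonds stand C9-C5 with a bond order of 1.48 at the transition state, O6-C1 with a bond order of 1.33 and C1-O7 with a bond order of 1.56.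

Set against the full change from reactant to product, O10-O6 has covered 49% of the way to its product bond order. For the two carbon-oxygen bonds, C9-O10 has covered 42% of the way to its product bond order, and C5-O10 has covered 29% of the way to its product bond order. At the moving proton, H10-O7 has covered 16% of the way to its product bond order, and O10-H10 has covered 15% of the way to its product bond order. Along the path H10-O7 and O10-H10 change together, and along the path O10-O6 changes before O10-H10. Over the whole step, the path has a single stage, with a synchronicity of 0.74 at the transition state. The several forming and breaking bonds have made 30% of their change in bond order on average at the transition state. The blind forecast that the transition state would be central does not hold: this is an early transition state.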